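The question is which bonds change between the labelled atoms in `O=[S@@:8]1[O:3][CH2:5][CH:2]=[CH:7][C@@H:9]1c1ccc(C(F)(F)F)cc1>>O=[S:8]=[O:3].FC(F)(F)c1ccc(/[CH:9]=[CH:7]\[CH:2]=[CH2:5])cc1`, and how high the barrier of this step is.

C9 bears a hydrogen and a phenyl ring with a trifluoromethyl group para to C9, and it is bonded to S8 on one side and to the alkene carbon C7 on the other. S8 bears an oxygen outside the ring as well as the ring oxygen O3, and S8 and C9 are both stereocentres as drawn. C5 is a methylene group between O3 and the alkene carbon C2. As drawn, from left to right, this step is a retro-hetero-Diels-Alder loss of sulfur dioxide from a sultine to a diene.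

The reactant holds a six-membered ring of S8, O3, C5, C2, C7 and C9, with one double bond in that ring, between C7 and C2. Two bonds of the ring break: C9-S8 and C5-O3. The C7-C2 double bond drops to a single bond. C9-C7 rises to a double bond. C2-C5 rises to a double bond. O3-S8 rises to a double bond.

The six-membered ring is gone in the products. S8 now bears two double-bonded oxygens, one of them O3, and is no longer a stereocentre. The open chain is new: C5 is a methylene end, and C9, still bearing its hydrogen and the phenyl ring, carries that ring cis to C2 across its new double bond as drawn. At the transition state the reacting atoms form a ring of six atoms, exo in shape.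

Gas phase, electronic energies, barriers from the reactant at its lowest located minimum; the geometries come from B3LYP-D3(BJ)/def2-SVP. 22.5 kcal/mol at B3LYP-D3(BJ)/def2-SVP, 19.6 kcal/mol at B3LYP-D3(BJ)/def2-TZVP: this step's barrier moves by -2.9 kcal/mol between the two. Eight of ten of the 78 steps of its class computed alike show a move between -5.3 kcal/mol and -3.2 kcal/mol, with a median of -4.6 kcal/mol: this step lies over the upper end of that span. A next step of this class computed alike: its barrier at B3LYP-D3(BJ)/def2-SVP plus the class's median, give or take 1.4 kcal/mol, is what to expect at B3LYP-D3(BJ)/def2-TZVP: it held in eight of ten or more of these steps. On this step itself 22.5 kcal/mol with the median added gives 17.9 kcal/mol, 1.7 kcal/mol from the 19.6 kcal/mol at B3LYP-D3(BJ)/def2-TZVP: outside that allowance. This step's barrier is better taken from ωB97M-V/def2-TZVP, which on the same geometries gives 31.7 kcal/mol.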